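To the forecaster, the first thought on seeing the structures was of two partners that would have to bend. The step as drawn is `C[N:7]=[N+:1]=[N-:8].c1cc(C[C:9]#[CH:4])co1>>C[n:7]1[n:1][n:8][c:9](Cc2ccoc2)[cH:4]1`. As drawn, from left to right, this step is a 1,3-dipolar cycloaddition of an azide to an alkyne. Partner A is `C[N:7]=[N+:1]=[N-:8]`, which bears N1, N7 and N8, and partner B is `[CH:4]#[C:9]Cc1ccoc1`, which bears C4 and C9.

In the drawing, N7 carries the methyl group, N8 is the terminal nitrogen, and N1 stands between them. The azide chain has a formal positive charge on N1 and a formal negative charge on N8. C4 is the alkyne carbon that bears hydrogen, and C9 is the alkyne carbon that bears the methylene link to the furan ring. That ring appears unchanged in the drawn product. Two bonds form, N7-C4 and N8-C9. The new five-membered ring holds N7, N1, N8, C9 and C4, with the methyl group on N7 and the methylene on C9.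

The forecaster reasoned that neither partner would reach good frontier overlap before bending away from linearity. It thought that the methylene-linked furan ring would act only as a weak alkyl donor and that it would leave the alkyne unactivated. The methyl group on N7 was thought to be a weak donor as well. The forecaster concluded that the barrier would get no help from either substituent. The forecaster argued that termini of different substitution and polarity should give forming bonds of unequal length. It mistook N8 for the more nucleophilic nitrogen, which in an azide is the substituted one, N7, and expected N8-C9 to be the shorter bond with N7-C4 the longer. The forecaster judged that both bonds would still be much longer than the final ring bonds. It concluded that the transition state would be early, with a strongly exothermic ring closure still to come.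

The calculation comes next. Here the level is ωB97M-V/def2-TZVP//B3LYP-D3(BJ)/def2-SVP in the gas phase, energies are told in electronic energy and a barrier is measured from the complex of the two partners, save where something else is named. The path has a single stage. For the step as a whole the calculation reports a reaction energy that comes to -73.5 kcal/mol in electronic energy between the minima at the two ends of the path at ωB97M-V/def2-TZVP//B3LYP-D3(BJ)/def2-SVP in the gas phase.

The frontier orbitals of the two partners are the natural place to begin. The gap from the HOMO of partner B to the LUMO of partner A at B3LYP-D3(BJ)/def2-SVP, 5.6 eV, is smaller than the gap from the HOMO of partner A to the LUMO of partner B at B3LYP-D3(BJ)/def2-SVP, 7.1 eV. Distortion has its price. The electronic distortion energy of partner B at B3LYP-D3(BJ)/def2-SVP in the gas phase, 7.2 kcal/mol, is smaller than that of partner A, 18.1 kcal/mol. Against that price stands an electronic interaction energy of -11.5 kcal/mol between the two distorted partners at the transition state at B3LYP-D3(BJ)/def2-SVP in the gas phase.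

Two barriers belong here. One is a 13.7 kcal/mol barrier in electronic energy above the separated molecules at B3LYP-D3(BJ)/def2-SVP in the gas phase. The other is a 23.0 kcal/mol barrier in electronic energy above the complex of the two partners at ωB97M-V/def2-TZVP//B3LYP-D3(BJ)/def2-SVP in the gas phase. The blind forecast of 26.0 kcal/mol for the barrier in electronic energy above the complex of the two partners at ωB97M-V/def2-TZVP//B3LYP-D3(BJ)/def2-SVP in the gas phase was 3.0 kcal/mol too high.

The geometry of the saddle point has N7-C4 at 2.19 Å at the transition state. The forecast of 2.25 Å for N7-C4 was 0.06 Å too long, which counts as a hit. The second forming bond stands at N8-C9 at 2.20 Å. The forecast of 2.15 Å for N8-C9 was 0.05 Å too short, which counts as a hit. Next come N7-C4 at 1.36 Å at the product end of the path and N8-C9 at 1.36 Å.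

A word on terms is needed before the electronic picture of the saddle point: by bond order is meant the Wiberg bond order in the IAO basis, by charge the IAO charge, at B3LYP-D3(BJ)/def2-SVP. The bond order of N7-C4 at the transition state, 0.28, and that of N8-C9, 0.28, are about the same. The bonds already present in the partners show an N7-N1 bond order of 1.47 at the transition state, an N1-N8 bond order of 2.11 and a C4-C9 bond order of 2.55. The structure carries a synchronicity of 0.98 at the transition state. N7-C4 and N8-C9 are about equally far along at the transition state. The two forming bonds have made 22% of their change in bond order on average at the transition state. On the look of the transition state, the blind forecast that the transition state would be early holds: the transition state is early.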